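`Fc1cccc([C:7]#[N+:4][S-:1])c1.CC(C)(C)[C:9]#[CH:5]`

C7-C5 and S1-C9 are the two bonds to be made in `Fc1cccc([C:7]#[N+:4][S-:1])c1.CC(C)(C)[C:9]#[CH:5]>>CC(C)(C)[c:9]1[s:1][n:4][c:7](-c2cccc(F)c2)[cH:5]1`, and no bond is drawn as broken outright.

The step drawn here, read from left to right, is a 1,3-dipolar cycloaddition of a nitrile sulfide to an alkyne.

What does the sulfur-bearing molecule bring to the step? It is a nitrile sulfide, a linear-drawn chain of three atoms with S1 at one end and C7 at the other. S1 carries the formal negative charge, and N4, in the middle, carries the formal positive charge. C7 bears a phenyl ring with a fluorine meta to the point of attachment.

What does the other molecule bring? It is an alkyne with its triple bond at the end of the chain. C5 carries a hydrogen, and C9 carries a tert-butyl group.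

Which end of the chain meets which end of the alkyne? The drawing joins C7, the carbon with the aryl group, to C5, the carbon with the hydrogen. It joins S1 to C9, the carbon with the tert-butyl group.

What stands on the right of the arrow? The product is an isothiazole, a neutral five-membered ring that runs S1, N4, C7, C5, C9 and closes back on S1. C7-N4 and C5-C9, each drawn triple on the left, are bonds of this ring.

The level is B3LYP-D3(BJ)/def2-SVP throughout, and the kind of energy is electronic; the geometries are those optimised in the gas phase, and a solvent model enters by single-point energies on them; as its zero a barrier has the separated molecules. In the gas phase this step's barrier is 6.2 kcal/mol; in a conductor-like polarizable continuum model of acetonitrile it is 8.8 kcal/mol, and the shift is +2.6 kcal/mol. Taking the 413 counted steps of the class together, the barrier shifts by a median of +2.5 kcal/mol, in eight of ten steps by +1.9 kcal/mol to +3.8 kcal/mol; this step belongs to those counted and lies within that span. As for a further step of this class, the barrier in the gas phase plus 2.5 kcal/mol serves as the estimate of the one in the conductor-like model of acetonitrile; that estimate has a margin of 1.3 kcal/mol, the span's greatest distance from the median; such a margin leaves the continuum model's own error aside; at 1.3 kcal/mol the margin is over half of the median's 2.5 kcal/mol: the rule says which way the barrier shifts rather than how far. For the step at hand, 6.2 kcal/mol plus 2.5 kcal/mol gives 8.7 kcal/mol, while the conductor-like model of acetonitrile gives 8.8 kcal/mol, a distance of 0.1 kcal/mol, inside the margin; the barrier in the gas phase, left as it is, lies 2.6 kcal/mol from the value computed in the conductor-like model of acetonitrile.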